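Which bonds have to be made and broken in `C[C:6](C)=[O+:4][O-:5].CCCC[OH:1]>>CCCC[O:1][C:6](C)(C)[O:4][OH:5]`?

As drawn, from left to right, this step is an addition of the O-H bond of a single water or alcohol molecule across a carbonyl oxide, computed in the gas phase.

Two bonds form, C6-O1 and O5-H1, and one breaks, O1-H1. C6-O4 drops to a single bond. H1 passes from O1 to O5.

What are the two molecules on the left? One is the carbonyl oxide `C[C:6](C)=[O+:4][O-:5]`, a chain of the three atoms C6, O4 and O5, with a formal positive charge on O4 and a formal negative charge on O5. C6 is double-bonded to O4 and carries two methyl groups. The other is the alcohol `CCCC[OH:1]`, butanol, with an unbranched chain of four carbons on O1; O1 also carries H1.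

What stands on the right? A single molecule, `CCCC[O:1][C:6](C)(C)[O:4][OH:5]`, which holds every atom of the two on the left. C6 has four single-bonded neighbours: the two methyl groups, O1 and O4. The formal charges of O4 and O5 are gone. O1 links C6 to the butyl chain. O4 carries O5, and O5 carries the former H1, which makes a hydroperoxide group on C6.

Each reaction energy is taken between the separate, relaxed molecules of the two sides; only the level of the energy changes: the geometries are those of B3LYP-D3(BJ)/def2-SVP; the energies are electronic, in the gas phase.

The reaction energy of this step is -44.4 kcal/mol at B3LYP-D3(BJ)/def2-SVP, -36.5 kcal/mol at B3LYP-D3(BJ)/def2-TZVP; the shift is +7.9 kcal/mol.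

Within the class, over 95 counted steps, the same change of level shifts the reaction energy by +8.8 kcal/mol in the median, by +6.6 kcal/mol to +10.3 kcal/mol in eight of ten; this step is among those counted and lies inside that span.

With a further step of this class in hand, the reaction energy at B3LYP-D3(BJ)/def2-TZVP is estimated as the one at B3LYP-D3(BJ)/def2-SVP plus 8.8 kcal/mol; the margin is 2.2 kcal/mol, that span's farthest reach from its median; the margin tells how well the one level can stand in for the other in this class, not how accurate either is.

This step by the rule: -44.4 kcal/mol plus 8.8 kcal/mol comes to -35.6 kcal/mol, where B3LYP-D3(BJ)/def2-TZVP gives -36.5 kcal/mol; 0.9 kcal/mol apart, inside the margin.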